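`C=C/[CH:9]=[C:6](C(F)(F)F)\[CH:4]=[CH:5]/[CH3:2]`

One bond has to be made, H2-C9, and one has to be broken, H2-C2. The reactant `C=C/[CH:9]=[C:6](C(F)(F)F)\[CH:4]=[CH:5]/[CH3:2]` holds the five carbons C2, C5, C4, C6 and C9 in an open chain: C2 is a methyl carbon on C5, C5 shares a double bond with C4, C6 bears the trifluoromethyl group, and C9 shares a double bond with C6 and carries a vinyl group. H2 passes from one end of this chain to the other. C2-C5 rises to a double bond, C4-C6 rises to a double bond, C5-C4 drops to a single bond and C6-C9 drops to a single bond. The product is `C=C[CH2:9]/[C:6](C(F)(F)F)=[CH:4]\[CH:5]=[CH2:2]`, with a methylene carbon at C9 and a methylene end at C2.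

The saddle point between them and the minima on both sides were optimised at B3LYP-D3(BJ)/def2-SVP in the gas phase; every other level named below is a single point on those geometries. How high is the barrier where the geometry was found, what do the single points give for this saddle point, and how far does each number lie from the first?

Unless something else is named, an energy here is an electronic energy at B3LYP-D3(BJ)/def2-SVP in the gas phase, and a barrier is counted from the reactant at its lowest located minimum. For this hydrogen transfer the calculation finds a barrier of 38.6 kcal/mol in electronic energy above the reactant at its lowest located minimum at B3LYP-D3(BJ)/def2-SVP in the gas phase. The single points begin with a barrier of 40.2 kcal/mol in electronic energy above the reactant at its lowest located minimum at B3LYP/def2-SVP//B3LYP-D3(BJ)/def2-SVP in the gas phase. Next in the series stands a barrier of 41.8 kcal/mol in electronic energy above the reactant at its lowest located minimum at B3LYP/6-31G(d)//B3LYP-D3(BJ)/def2-SVP in the gas phase. A further single point yields a barrier of 40.5 kcal/mol in electronic energy above the reactant at its lowest located minimum at ωB97X-D/def2-SVP//B3LYP-D3(BJ)/def2-SVP in the gas phase. Of the two that remain, one comes to a barrier of 42.0 kcal/mol in electronic energy above the reactant at its lowest located minimum at M06-2X/6-311+G(d,p)//B3LYP-D3(BJ)/def2-SVP in the gas phase. The other gives a barrier of 42.5 kcal/mol in electronic energy above the reactant at its lowest located minimum at M06-2X/def2-TZVP//B3LYP-D3(BJ)/def2-SVP in the gas phase.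

The two minima also carry a number of their own in each case. The reference is a reaction energy of 5.0 kcal/mol in electronic energy between the separate, relaxed molecules of the two sides at B3LYP-D3(BJ)/def2-SVP in the gas phase. The single points open with a reaction energy of 4.2 kcal/mol in electronic energy between the separate, relaxed molecules of the two sides at B3LYP/def2-SVP//B3LYP-D3(BJ)/def2-SVP in the gas phase. Then comes a reaction energy of 4.8 kcal/mol in electronic energy between the separate, relaxed molecules of the two sides at B3LYP/6-31G(d)//B3LYP-D3(BJ)/def2-SVP in the gas phase. The series goes on with a reaction energy of 4.6 kcal/mol in electronic energy between the separate, relaxed molecules of the two sides at ωB97X-D/def2-SVP//B3LYP-D3(BJ)/def2-SVP in the gas phase. Its last two entries are a reaction energy of 4.6 kcal/mol in electronic energy between the separate, relaxed molecules of the two sides at M06-2X/6-311+G(d,p)//B3LYP-D3(BJ)/def2-SVP in the gas phase and a reaction energy of 4.6 kcal/mol in electronic energy between the separate, relaxed molecules of the two sides at M06-2X/def2-TZVP//B3LYP-D3(BJ)/def2-SVP in the gas phase.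

How far, then, does each single point stand from the barrier of the optimisation? Taking the series in its order for this saddle point, going from B3LYP-D3(BJ)/def2-SVP to B3LYP/def2-SVP//B3LYP-D3(BJ)/def2-SVP, in electronic energy in the gas phase, raises the barrier, counted from the reactant at its lowest located minimum, by 1.6 kcal/mol. Next, going from B3LYP-D3(BJ)/def2-SVP to B3LYP/6-31G(d)//B3LYP-D3(BJ)/def2-SVP, in electronic energy in the gas phase, raises the barrier, counted from the reactant at its lowest located minimum, by 3.2 kcal/mol. The third entry is this: going from B3LYP-D3(BJ)/def2-SVP to ωB97X-D/def2-SVP//B3LYP-D3(BJ)/def2-SVP, in electronic energy in the gas phase, raises the barrier, counted from the reactant at its lowest located minimum, by 1.9 kcal/mol. For the fourth, going from B3LYP-D3(BJ)/def2-SVP to M06-2X/6-311+G(d,p)//B3LYP-D3(BJ)/def2-SVP, in electronic energy in the gas phase, raises the barrier, counted from the reactant at its lowest located minimum, by 3.4 kcal/mol. Last in the series, going from B3LYP-D3(BJ)/def2-SVP to M06-2X/def2-TZVP//B3LYP-D3(BJ)/def2-SVP, in electronic energy in the gas phase, raises the barrier, counted from the reactant at its lowest located minimum, by 3.9 kcal/mol.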